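`CC(C)/[CH:2]=[S+:3]/[O-:1].CC[C:7]#[CH:5]`

The bonds of this step change in a ring of five reacting atoms at the saddle point, O1, S3, C2, C5 and C7, and the reaction as drawn is `CC(C)/[CH:2]=[S+:3]/[O-:1].CC[C:7]#[CH:5]>>CC[C:7]1=[CH:5][C@@H:2](C(C)C)[S:3][O:1]1`. Three of the five come from `CC(C)/[CH:2]=[S+:3]/[O-:1]`, a chain with S3 in the middle. S3 carries a formal positive charge, and O1, at one end of the chain, a formal negative charge. At the other end stands C2, joined to S3 by a double bond and bearing one hydrogen and the isopropyl group. The other two atoms come from `CC[C:7]#[CH:5]`, a terminal alkyne: C5 bears the hydrogen, C7 bears the ethyl group, and C5-C7 is the triple bond. The product `CC[C:7]1=[CH:5][C@@H:2](C(C)C)[S:3][O:1]1` tells where each end of the chain goes: C2 is joined to C5, and O1 is joined to C7. Two bonds form in the same step, C2-C5 and O1-C7. C2-S3 drops to a single bond. C5-C7 is a double bond in the product, with C7 holding the ethyl group and O1, and C5 holding its hydrogen and C2. The product as drawn is a five-membered ring of one oxygen, one sulfur and three carbons, and it carries no formal charges. Its sulfur has two single bonds, one to carbon and one to oxygen. C2 now bears four different groups, the hydrogen, the isopropyl group, S3 and C5, and is drawn as a stereocentre. Energies are electronic, at B3LYP-D3(BJ)/def2-SVP; the barrier is counted from the complex of the two partners; each number in a solvent rests on single points at the gas-phase geometries and is set against the gas phase; 0.5 kcal/mol or less counts as about the same. This step has, in the calculation, a barrier of 16.7 kcal/mol in the gas phase. The conductor-like model raises the barrier by 1.3 kcal/mol in acetonitrile and raises it by 0.8 kcal/mol in toluene. SMD raises the barrier by 1.0 kcal/mol in acetonitrile and raises it by 0.4 kcal/mol in toluene: the second counts as about the same as in the gas phase. The conductor-like model and SMD lie within 0.5 kcal/mol of each other in the barrier, for each solvent. Charges are IAO charges. The labelled atoms are O1, S3 and C2 of the chain and C5 and C7 of the alkyne: C2-C5 and O1-C7 form, C2-S3 drops to a single bond, C5-C7 is drawn triple in the reactant and double in the product, and S3-O1 is drawn single on both sides. Signs aside, the labelled atoms bear 0.31 e less charge at the transition state than at the reactant end of the path. Take 100 steps computed alike whose labelled atoms bear over 0.10 e less charge, signs aside, at the transition state: acetonitrile in the conductor-like model lowers the barrier in 30 of them, leaves it about the same in 35 and raises it in 35; this step is among the 35 with the higher barrier; in SMD acetonitrile raises this step's barrier. The def2-SVP basis is too small for the bonds of oxidised sulfur. With the geometries unchanged, a better level, ωB97M-V/def2-TZVP, gives this step a gas-phase barrier of 24.1 kcal/mol.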